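Which bonds does the step `CO[C:3]1=[CH:2][CH2:6][CH2:9][CH:1]=[C:7]1C.N#C/[CH:10]=[CH:8]\C#N>>CO[c:3]1[cH:2][cH:6][cH:9][cH:1][c:7]1C.N#C[CH2:10][CH2:8]C#N` have to make and break, and what does the drawing show at the reacting atoms? The bonds H6-C10 and H9-C8 have to form, and H6-C6 and C9-H9 have to break. As drawn, from left to right, this step is a transfer of two hydrogens from a dihydroarene to an alkene, drawn as one step.

The dihydroarene on the left is a six-membered carbon ring with two ring double bonds, C3-C2 and C1-C7, which share the ring bond between C3 and C7. A methoxy group stands on C3 and a methyl group on C7. C6 and C9 are the two ring methylene carbons, directly bonded to each other, and each of them carries two hydrogens, of which it gives up one. The alkene is maleonitrile: C10 and C8 each carry one cyano group and one hydrogen, and the two cyano groups stand cis across the double bond C10-C8.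

On the product side stand a benzene ring with its methoxy and methyl groups on the neighbouring carbons C3 and C7, and succinonitrile, an open chain in which C10 and C8 are methylene carbons, each bearing one cyano group. C10-C8 drops to a single bond. In the ring, C6-C9, C6-C2, C9-C1 and C3-C7 gain double-bond character, and C1-C7 and C3-C2 give up part of theirs, as all six ring bonds are drawn alike in the benzene ring.

The class is one in which two molecules become two others; the geometries, the harmonic frequencies and the energies all come from one level, B3LYP-D3(BJ)/def2-SVP in the gas phase; a reaction energy here is the product side's energy less the reactant side's, taken between the separate, relaxed molecules of the two sides. A correction of +0.9 kcal/mol leads from this step's reaction energy of -37.6 kcal/mol in electronic energy to -36.7 kcal/mol with zero-point energy. The correction is a change in zero-point energy, the energy that every vibration keeps even at absolute zero: the product side's less the reactant side's. For the 2,071 computed steps of whatever class in which two molecules become two others, the largest with 23 non-hydrogen atoms, the middle one of the corrections is +1.2 kcal/mol; four in five stay between -0.2 kcal/mol and +1.8 kcal/mol; so a step of no known class is estimated by its electronic reaction energy plus 1.2 kcal/mol, with 1.4 kcal/mol as the margin. A step run backwards has the opposite correction, though, so that estimate holds only for steps like those counted. +1.2 kcal/mol is the median correction of 42 counted steps of this one class; four in five of them lie from +0.8 kcal/mol to +1.4 kcal/mol; this step's own correction lies inside that range. With the class known, add 1.2 kcal/mol to a further step's electronic reaction energy to get the one with zero-point energy, with a margin of 0.4 kcal/mol (how far that range reaches from its median); a margin here is on the correction alone, not on the reaction energy's own accuracy. On this step, by the count of molecules alone, -37.6 kcal/mol plus 1.2 kcal/mol gives -36.4 kcal/mol, 0.3 kcal/mol from the computed -36.7 kcal/mol: inside the count's margin of 1.4 kcal/mol. Worked with the class's median, -37.6 kcal/mol plus 1.2 kcal/mol comes to -36.4 kcal/mol, 0.3 kcal/mol from the computed -36.7 kcal/mol, inside the class's margin of 0.4 kcal/mol; here the two rules come equally near.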